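In `Brc1c[c:4]([O:9][CH2:2][CH:10]=[CH2:5])[cH:8][cH:6][cH:3]1>>BrC1=C[C:4](=[O:9])[C@H:8]([CH2:5][CH:10]=[CH2:2])[CH:6]=[CH:3]1`, the left side is an ether: ring carbon C4 bears O9, and O9 bears the allyl chain, with its methylene carbon C2 on the oxygen, then C10, then the terminal alkene carbon C5. Next to C4 stands C8, a ring carbon with one hydrogen, and C6 and C3 continue the ring from there. Bromine sits on the ring carbon beyond C3, para to C8, and that carbon reaches C4 through one further ring carbon with no label.

Which atom of the chain ends up on the ring? On the right side C5 is bound to C8, and C2 has become the terminal methylene of a new alkene, so the chain arrives with its ends swapped. C8-C5 forms and O9-C2 breaks: one new carbon-carbon bond, one carbon-oxygen bond lost. C2-C10 rises to a double bond and C10-C5 drops to a single bond.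

What becomes of the six-membered carbon ring? The left side draws a benzene ring, the right side a cyclohexadienone. C4-O9 rises to a double bond, which makes C4 a ketone carbon, and C8-C4 drops to a single bond. C8 keeps its hydrogen, takes on the allyl chain and becomes a stereocentre, drawn as one configuration. C8-C6 drops to a single bond and C6-C3 rises to a double bond. The bromine stays on its carbon, which now carries a double bond to the unlabelled ring carbon.

What shape do the reacting atoms take at the saddle point? In the calculation they form a ring of six atoms, C8, C4, O9, C2, C10 and C5, in a boat shape, and C8-C6 and C6-C3 lie outside that ring.

How high does this saddle point stand? Energies are electronic, at B3LYP-D3(BJ)/def2-SVP; the barrier is counted from the minimum at the reactant end of the path; each number in a solvent rests on single points at the gas-phase geometries and is set against the gas phase; 0.5 kcal/mol or less counts as about the same. The calculation gives this step a barrier of 37.2 kcal/mol in the gas phase.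

In acetonitrile the conductor-like model lowers the barrier by 2.2 kcal/mol and SMD lowers it by 1.7 kcal/mol. In toluene the conductor-like model lowers the barrier by 1.1 kcal/mol and SMD lowers it by 0.8 kcal/mol. Acetonitrile leaves the barrier 1.1 kcal/mol below where toluene leaves it, both in the conductor-like model.

The charges are IAO charges. The labelled atoms as drawn are C4, C8, C6 and C3 of the ring, O9 on C4, and C2, C10 and C5 of the allyl chain; at them C8-C5 forms, O9-C2 breaks, C4-O9, C2-C10 and C6-C3 rise to double bonds, and C8-C4, C10-C5 and C8-C6 drop to single bonds. The labelled atoms bear 0.20 e more charge, whatever its sign, at the transition state than at the reactant end of the path. Of every 100 steps computed alike whose labelled atoms bear over 0.10 e more charge, signs aside, at the transition state, acetonitrile in the conductor-like model lowers the barrier in 64, leaves it about the same in 20 and raises it in 16: this step is one of the 64 with the lower barrier; in SMD acetonitrile lowers this step's barrier.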